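`C[C:8](=[O:4])[CH:2]=[C:5]=[O:9].FC(F)(F)/[N:3]=[CH:6]/c1ccccc1>>C[C:8]1=[CH:2][C:5](=[O:9])[N:3](C(F)(F)F)[C@H:6](c2ccccc2)[O:4]1`

`Cl[C:8]([CH:2]=[C:5]=[O:9])=[O:4].FC(F)(F)/[N:3]=[CH:6]/c1ccccc1>>FC(F)(F)[N:3]1[C:5](=[O:9])[CH:2]=[C:8](Cl)[O:4][C@H:6]1c1ccccc1`

The pair shown is made of two reactions of a single class: from left to right as drawn, a [4+2] cycloaddition of an alpha-oxoketene with an imine to a 2,3-dihydro-1,3-oxazin-4-one each time.

Same in both: the left-hand side of the methyl member and of the chloro member holds one imine, with N3 double-bonded to C6, the trifluoromethyl group on N3 and the phenyl group on C6. Its partner on that side is an alpha-oxoketene, the open chain O4, C8, C2, C5, O9: O4 double-bonded to C8, C8 single-bonded to C2, C2 double-bonded to C5, C5 double-bonded to O9. The right-hand side of each reaction is a single molecule carrying a six-membered ring. Its ring atoms run O4, C8, C2, C5, N3, C6 and back to O4.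

Two bonds are new on the right-hand side: O4-C6 forms and C5-N3 forms. Gone are double bonds. O4-C8 drops to a single bond. C2-C5 drops to a single bond. C6-N3 drops to a single bond. C8-C2 rises to a double bond.

The one group that changes is the group on C8: a methyl group in the methyl member, a chlorine atom in the chloro member. On the left-hand side it sits directly on an atom whose bonds change, C8, the carbon double-bonded to O4. On the right-hand side it stays on C8, now a ring atom double-bonded to C2 and single-bonded to O4. C8 takes part in neither new bond; its neighbour O4 is one end of O4-C6.

The four reaction energies are electronic energies, computed for the gas phase; the same structures, those optimised at B3LYP-D3(BJ)/def2-SVP, are used at both levels; right-hand side less left-hand side, taken between the separate, relaxed molecules of the two sides: that is either member's reaction energy; lower means more negative or less positive, and a lower member is named only where the two differ by more than 1.0 kcal/mol.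

The reaction energies at B3LYP/def2-SVP are -22.6 kcal/mol (the methyl member) and -10.8 kcal/mol (the chloro member); the two differ by 11.8 kcal/mol, with the methyl member the lower.

Taken at B3LYP-D3(BJ)/def2-SVP, the reaction energy is -32.5 kcal/mol in the methyl member's case and -20.5 kcal/mol in the chloro member's; the methyl member's reaction energy is the lower of the two, by 12.0 kcal/mol.

The difference, the chloro member's reaction energy less the methyl member's, is itself a reaction energy: that of a formal exchange, the chloro member's reaction run forwards and the methyl member's run backwards.

As the level changes, the methyl member's reaction energy shifts by -9.9 kcal/mol, the chloro member's by -9.7 kcal/mol; that takes the difference from +11.8 kcal/mol to +12.0 kcal/mol: a change of 0.2 kcal/mol.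

Within the class (40 counted pairs from 35 reactions), a pair's difference changes by a median of 0.6 kcal/mol, against 10.1 kcal/mol for a reaction energy alone, both as sizes; in eight pairs out of ten the change is 1.1 kcal/mol or less; 30 pairs can be ranked at B3LYP/def2-SVP, and at B3LYP-D3(BJ)/def2-SVP the ranking is unchanged in 27, reversed in none and lost, as too close, in 3; this pair is part of that count.

On a further pair from this class, carry the difference at B3LYP/def2-SVP over unchanged; eight times out of ten the difference at B3LYP-D3(BJ)/def2-SVP lies within 1.1 kcal/mol of that; of the 30 ranked pairs the ranking survives in 27; for a single reaction energy the median shift is 10.1 kcal/mol, two times the difference's 0.6 kcal/mol or more; the 1.1 kcal/mol reflects how the differences scatter, not how accurate either level is.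

In this pair the difference changes by 0.2 kcal/mol, within the rule's 1.1 kcal/mol; the methyl member stays the lower member, at B3LYP/def2-SVP and at B3LYP-D3(BJ)/def2-SVP.

How often such an estimate holds was counted on some computed cases of the class; for further cases it may hold less often.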